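Student: For `N1[C@](COC(c2[nH]cc(Br)c2)=O)(C)C[C@@H]([C:2](=O)[O-:4])N=C1.[CH2:6]([Br:1])C=C>>C([CH2:6][O:4][C:2]([C@H]1N=CN[C@](COC(c2[nH]cc(Br)c2)=O)(C)C1)=O)=C.[Br-:1]`, how high does the barrier lie, and how can one saddle point carry several numbers?

Tutor: Look at the bonds that have to change. O4-C6 forms and C6-Br1 breaks, in the same step. In the reactants, O4 carries the formal negative charge on the carboxylate group of the substrate, and C6 is the methylene carbon that holds Br1 in the allyl bromide. In the products, O4 is an ester oxygen bonded to C6, and Br1 is a bromide anion.

The change drawn is a displacement of halide from an alkyl halide by a carboxylate.

Three questions are open now. How high does the saddle point of this step stand? Which kind of energy does that height belong to? And where does the count of that height begin?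

The coordinates and energies are those of a neural network potential, OrbMol v2. Gas-phase electronic energy is meant, measured from the isolated molecules, unless noted.

In the calculation, this step has an 8.5 kcal/mol barrier in electronic energy above the separate molecules. A single initial conformer stands behind the barrier.

Now turn to the kind of energy. The free energy here treats low modes after Grimme, which places each vibration's entropy between that of a harmonic oscillator and that of a free rotor, the softer the vibration the closer to the rotor, while zero-point energy and enthalpy stay harmonic. The same saddle point then carries a 22.4 kcal/mol barrier in free energy (low modes treated after Grimme, 1 atm and 298 K) above the separate molecules. The barrier from the separated molecules goes up by 13.9 kcal/mol once free energy takes the place of electronic energy.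

What remains is the zero of the count. Two partners offer two candidates: each molecule on its own, or both held together as one bound pair, which is a minimum in its own right. For that pair, the computed figure is a 19.3 kcal/mol barrier in electronic energy above the two partners' complex. Counting from the partners' complex instead of the isolated molecules adds 10.8 kcal/mol to the electronic barrier. Its free-energy counterpart is a 20.1 kcal/mol barrier in free energy above the partners' complex. The potential imitates ωB97M-V with def2-TZVPD.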